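Read off the drawing of `COC(=O)[C:5]1=[CH:9][C@H:2]2C[C@@H](OC)[C@@H:1]1[O:4][C:7]2=O>>COC(=O)[C:5]1=[CH:1][C@H](OC)C[CH:2]=[CH:9]1.O=[C:7]=[O:4]`, what sits on and next to the reacting atoms? C1 carries one hydrogen and O4, and its ring neighbours are C5 and the carbon bearing the methoxy group. C2 carries one hydrogen and C7, and its ring neighbours are C9 and a methylene carbon. C5 bears the methyl ester group, and C9 bears one hydrogen. C7 bears a carbonyl oxygen and is single-bonded to O4.

What kind of molecule is the reactant? Six carbons form one ring: C5, C9, C2, the methylene carbon, the methoxy-bearing carbon and C1. The only double bond of this ring joins C5 and C9. A bridge of O4 and C7 spans C1 and C2, and this bridge is a cyclic ester. C1 and C2 are the bridgeheads of the bicycle.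

The step drawn here, read from left to right, is a retro-Diels-Alder loss of carbon dioxide from the bicyclic adduct of a 2-pyrone and an alkene.

Which bonds break? C2-C7 breaks and C1-O4 breaks, in the same step. These are the two bonds that tie the bridge to the carbon ring. No bond forms between atoms that are unbonded in the reactant.

What becomes of the bridge? O4 and C7 leave the ring as one small molecule, carbon dioxide. O4-C7 rises to a double bond, so C7 ends with two double bonds to oxygen, one of them to the former carbonyl oxygen.

What becomes of the ring? It keeps all six of its carbons. C2-C9 rises to a double bond. C5-C1 rises to a double bond. C9-C5 drops to a single bond. The ring therefore ends with two double bonds, joined through C9-C5, and the four atoms C1, C5, C9 and C2 make up a conjugated diene.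

Where do the groups end up? The methyl ester group stays on C5, which is now an inner carbon of the diene. The methoxy group stays on its own carbon, which is now bonded to the alkene carbon C1. The methylene carbon is now bonded to the alkene carbon C2. Every species as drawn carries no formal charge, and the atoms of the reactant are all found again in the two products.

Counted from the minimum at the reactant end of the path, the energies are electronic, at B3LYP-D3(BJ)/def2-SVP in the gas phase; how far a bond has come is measured by the share made of its change in Wiberg bond order from end to end of the path. The step has a barrier of 34.5 kcal/mol and a reaction energy of -4.9 kcal/mol. The saddle point in numbers: C2-C7 1.83 Å (bond order 0.54) and C1-O4 2.14 Å (bond order 0.28).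

On the mean the two breaking bonds have come 55% of their way at the saddle point; the 246 steps of its class computed alike show a median of 54%, eight of ten between 53% and 55%: this step lies at the upper edge of that span, within a point of its end. Up to a reaction energy of -9.5 kcal/mol, their median, these steps make up the more downhill half, with saddle points at a median of 54%; the other half at 54%: within a point of each other: in this class the two halves do not part; this step is of the less downhill half. Taken class by class, 167 classes computed alike: the classes' saddle points lie at a median of 26% in the third with the most downhill median reaction energies (-107.9 kcal/mol to -35.0 kcal/mol), 39% in the middle third, 51% in the third at the uphill end (-7.8 kcal/mol to +38.4 kcal/mol); this step's class, at -9.5 kcal/mol, belongs to the middle third; for related steps textbooks know this direction, the more downhill the earlier the saddle point, as the Hammond postulate. In 0 of every 100 steps of this step's class the bond that stands in C2-C7's place is further along at the saddle point than the one in C1-O4's, in 100 the other way round; in 0 the two are level or no call can be made; in this step C1-O4 is the further along. In this step's class the bonds have come within one point of the class's median in eight of ten or more of the steps: so much to allow for on a next step of the class.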